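`CC(C)C/[C:6](=[N:7]\C)[O:9][C:8](C)=O`

An isobutyl group sits on C6, a methyl group on N7, and a methyl group and a carbonyl oxygen on C8 in the structures of `CC(C)C/[C:6](=[N:7]\C)[O:9][C:8](C)=O>>CC(C)C[C:6]([N:7](C)[C:8](C)=O)=[O:9]`. As drawn, from left to right, this step is a Mumm rearrangement. The reactant is an open chain with no ring, an imidate whose oxygen carries an acetyl group. C6 is double-bonded to N7 and single-bonded to O9, and its third neighbour is the methylene carbon of the isobutyl group. O9 bridges C6 and C8. N7 has two bonded neighbours, C6 and its methyl carbon, and it holds no bond to C8 in the reactant: along the chain N7, C6, O9, C8 the two atoms stand at opposite ends, with C6 and O9 between them. One bond forms, one breaks and two change their order in this step. N7-C8 forms and O9-C8 breaks, so the acetyl group passes from O9 to N7. C6-O9 rises to a double bond and C6-N7 drops to a single bond. No hydrogen changes its place, no atom enters or leaves, and the product is an isomer of the reactant. It is an open-chain imide, again with no ring: N7 now bears three carbon neighbours, namely C6, C8 and its methyl carbon, and the new carbonyl group at C6 holds O9, so that C6 and C8 each carry a carbonyl oxygen on either side of N7. Barriers from the reactant at its lowest located minimum, in electronic energy, in the gas phase, on geometries optimised at B3LYP-D3(BJ)/def2-SVP. This step's barrier is 21.9 kcal/mol at M06-2X/def2-TZVP and 19.4 kcal/mol at ωB97M-V/def2-TZVP: it moves by -2.5 kcal/mol. Over 52 steps of the class, computed alike, that change has a median of -2.5 kcal/mol; its middle eight tenths run from -2.9 kcal/mol to -2.1 kcal/mol: this step lies inside that span. The barrier at M06-2X/def2-TZVP with the class's median added came within 0.4 kcal/mol of the barrier at ωB97M-V/def2-TZVP in eight of ten or more of these steps: allow for as much on a next step of the class. On this step itself 21.9 kcal/mol with the median added gives 19.4 kcal/mol, 0.0 kcal/mol from the 19.4 kcal/mol at ωB97M-V/def2-TZVP: within that allowance; with nothing added the two barriers lie 2.5 kcal/mol apart; this step is one of the 52 steps counted.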